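Look at what sits on the reacting atoms of `O=[c:4]1[o:3][n:9][c:6](-[c:8]2ccc(-c3ccccn3)nc2)[o:5]1`. C6 carries a pyridine ring, attached through the ring carbon C8. That pyridine ring bears a second pyridine ring at the position para to C8, and the link to the second ring runs through the carbon next to its nitrogen. And the nitrogen of the first pyridine ring? It stands one atom away from C8, with an unsubstituted carbon between them. What do the other atoms carry? C4 carries a carbonyl oxygen outside the ring, and its two further neighbours are O3 and O5. N9 carries no substituent at all: you find just two neighbours on it, C6 and O3.

Drawn in full, the step is `O=[c:4]1[o:3][n:9][c:6](-[c:8]2ccc(-c3ccccn3)nc2)[o:5]1>>O=[C:4]=[O:3].c1ccc(-c2cc[c:8]([N:9]=[C:6]=[O:5])cn2)nc1`.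

The step drawn here, read from left to right, is a loss of carbon dioxide from a dioxazolone to an isocyanate (the Lossen type).

How large is the ring that holds these atoms? You count five members: C4, O3, N9, C6 and O5.

Which bonds have to change? Take them from the drawing. N9-O3 breaks, C4-O5 breaks and C8-C6 breaks, and those are the three bonds lost from the reactant. C8-N9 forms, the one new link between two separate atoms. What do you have on the right-hand side? C4 leaves with its carbonyl oxygen and with O3 as carbon dioxide, where O3-C4 rises to a double bond. N9 now bears the pyridine ring through C8, and C6-O5 rises to a double bond, which completes the isocyanate group. No bond inside either pyridine ring changes.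

Barriers from the reactant at its lowest located minimum, in electronic energy, in the gas phase, on geometries optimised at B3LYP-D3(BJ)/def2-SVP. At B3LYP/def2-SVP this step's barrier is 42.2 kcal/mol, at B3LYP-D3(BJ)/def2-SVP 41.9 kcal/mol: a move by -0.3 kcal/mol. The class's own record, 213 steps computed alike: a median move of -0.3 kcal/mol, eight of ten from -0.6 kcal/mol to -0.2 kcal/mol: this step lies inside that span. Between B3LYP/def2-SVP and B3LYP-D3(BJ)/def2-SVP the class's median move is small, -0.3 kcal/mol: on a next step of this class computed alike it is the allowance that counts: 0.3 kcal/mol around the barrier at B3LYP/def2-SVP with the median added, as in eight of ten or more of these steps. On this step itself 42.2 kcal/mol with the median added gives 41.9 kcal/mol, 0.0 kcal/mol from the 41.9 kcal/mol at B3LYP-D3(BJ)/def2-SVP: within that allowance; without the median added the miss is 0.3 kcal/mol; this step is itself among the 213 steps counted.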